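`c1[cH:4][c:5](c(cc1)F)[NH:2][C:6](=[O:7])[c:8]1[s:3]c(N)c(c1C)C(=O)OCC`

A thiophene ring and a fluorinated benzene ring are joined through an amide link: C8 of the thiophene bears the carbonyl carbon C6, and N2 ties C6 to C5 of the benzene ring. The structure is `c1[cH:4][c:5](c(cc1)F)[NH:2][C:6](=[O:7])[c:8]1[s:3]c(N)c(c1C)C(=O)OCC`. The thiophene also carries an amino group next to S3, an ethyl ester, and a methyl group next to C8, while fluorine sits on the other benzene carbon next to C5, across from C4. What happens here is a rotation around the bond from carbon to nitrogen of an N-aryl amide. The moving part is C6-N2. Before the turn H2 stands on the side of O7, and after the turn C5 does. OrbMol v2 (a neural network potential) gave the energies and structures.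

The forecaster read the start as the strained amide form, with the aryl ring on the same side as the thiophene, and the end as the normal form, which made the motion downhill. At the end the fluorinated ring was pictured lying nearly flat with the amide, with the hydrogen on C4 touching O7 and H2 near the fluorine, for a small extra gain. At the start the two rings were taken to crowd each other, forcing the aryl ring to twist and give up conjugation, while the methyl group beside C8 limited how the thiophene could turn. The barrier was traced to breaking the overlap between the lone pair on N2 and the carbonyl. That overlap seemed already weakened, as the aryl ring competed for the lone pair and the amino group pushed density through the thiophene into the carbonyl. The saddle was judged fairly tall from the stable form, and lower from the strained start by the gap between the two forms. At the saddle N2 was thought to pyramidalise, and C6-N2 to lose double-bond character and stretch.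

The scale is gas-phase electronic energy, from the first minimum, where nothing else is named. The calculation yields a climb of 7.0 kcal/mol in electronic energy to the saddle point. The barrier comes from a single initial conformer. Alongside it stands a barrier of 7.0 kcal/mol in free energy at 298 K, Grimme's treatment of low modes. Just one of the two paths over the top was calculated. The profile also holds a return barrier of 10.4 kcal/mol in electronic energy. The end lies 3.4 kcal/mol below the start in electronic energy. In free energy at 298 K, end minus start is -3.7 kcal/mol. Before the turn C6-N2 is 1.38 Å, at the transition state 1.46 Å, after the turn 1.38 Å. At the transition state C6-O7 reads 1.21 Å; it is 1.22 Å before the turn and 1.22 Å after the turn. At the transition state the sum of the three bond angles at N2 comes to about 340°; it is 358° before the turn and 359° after the turn. The torsion angle O7-C6-N2-H2 is about 10° before the turn, 70° at the transition state and about 170° after the turn. At the saddle point the dihedral angle O7-C6-N2-C5 comes to -60°; it is about -155° before the turn and about 0° after the turn. At the transition state both groups on N2 lean toward O7, one on each face of the carbonyl plane. C8-C6 turns as well on the way. The twist about C8-C6 (zero when flat) is about 40° before the turn, about 5° in the transition state and about 25° after the turn. A turn about N2-C5 comes with the motion. The tilt about N2-C5, counted from flat, is about 30° before the turn, about 35° at the saddle point and about 10° after the turn. The potential aims to copy ωB97M-V/def2-TZVPD. For the barrier in electronic energy the forecast was 12.5 kcal/mol, 5.5 kcal/mol too high. The forecast of -5.0 kcal/mol for the end minus the start in electronic energy ended up 1.6 kcal/mol too low. For the axis at the saddle point the guess stood at 1.43 Å, 0.03 Å too short.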